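Which of the three changing bonds has come furthest by the time this step reaches its saddle point?

The step as drawn: `CC(C)(c1ccccc1F)[C:1]#[CH:3].C[B:8](Cl)[Cl:5]>>CC(C)(c1ccccc1F)/[C:1](=[CH:3]/[B:8](C)Cl)[Cl:5]`.

The step drawn here, read from left to right, is a haloboration of an alkyne, boron and the halogen adding to one side over four centres.

Partner A is `[CH:3]#[C:1]C(C)(C)c1ccccc1F`, which bears C1 and C3, and partner B is `C[B:8](Cl)[Cl:5]`, which bears Cl5 and B8.

Reading the drawing: C3 is the terminal alkyne carbon and carries the one hydrogen. C1 is the inner alkyne carbon, bonded to a carbon that holds two methyl groups and a phenyl ring, and that ring has fluorine on the position next to the point of attachment. B8 carries a methyl group and two chlorines, and Cl5 is the one that moves. Two bonds form, C3-B8 and C1-Cl5, and one breaks, B8-Cl5. The triple bond C3-C1 is drawn double in the product. The other chlorine and the methyl group stay on boron.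

Open questions for myself. Has boron got a real grip on C3 while Cl5 is still attached to it? How far has Cl5 got towards C1? Which partner gives electrons, and what does each partner pay to bend into shape?

Geometry comes next. The saddle point has 1.68 Å for C3-B8 and 2.52 Å for C1-Cl5 and 1.97 Å for B8-Cl5 at the transition state. For reference, boron and Cl5 start from a B8-Cl5 distance of 1.77 Å at the reactant end of the path. The two new bonds end up with a C3-B8 distance of 1.55 Å at the product end of the path and a C1-Cl5 distance of 1.76 Å.

To put the progress on one scale, note the convention: charges are IAO charges and bond orders are Wiberg bond orders in the IAO basis, at B3LYP-D3(BJ)/def2-SVP. The bond orders there are a C3-B8 bond order of 0.70 at the transition state and a B8-Cl5 bond order of 0.77. In terms of progress, C3-B8 stands at 65% of its change in bond order, B8-Cl5 stands at 37% of its change in bond order, and C1-Cl5 stands at 19% of its change in bond order. Now the ranking I asked about: at the transition state, B8-Cl5 is less advanced than C3-B8, and C3-B8 is further along than C1-Cl5 at the transition state. For the path as a whole, the three forming and breaking bonds have made 40% of their change in bond order on average at the transition state, and the saddle point is central.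

Which way do the electrons go? In the calculation, partner A has given up 0.37 e of charge at the transition state. On the orbital side, the gap from the HOMO of partner A to the LUMO of partner B at B3LYP-D3(BJ)/def2-SVP, 5.6 eV, is smaller than the gap from the HOMO of partner B to the LUMO of partner A at B3LYP-D3(BJ)/def2-SVP, 7.9 eV.

Now the energies. The setting, unless another is named: free energy (harmonic, 1 M), PBE0-D3(BJ)/def2-TZVP//B3LYP-D3(BJ)/def2-SVP, the gas phase, with a barrier measured from the complex of the two partners. What does the bending cost? Here the electronic distortion energy of partner A at B3LYP-D3(BJ)/def2-SVP in the gas phase, 19.6 kcal/mol, is smaller than that of partner B, 29.1 kcal/mol. Opposite those two costs stands an electronic interaction energy of -39.8 kcal/mol between the two distorted partners at the transition state at B3LYP-D3(BJ)/def2-SVP in the gas phase.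

How high is the climb? The calculation puts it at a barrier of 15.4 kcal/mol above the complex of the two partners, in free energy (harmonic, 1 M) at PBE0-D3(BJ)/def2-TZVP//B3LYP-D3(BJ)/def2-SVP in the gas phase.

And where does the step end? The path closes with a -13.4 kcal/mol reaction energy between the minima at the two ends of the path, in free energy (harmonic, 1 M) at PBE0-D3(BJ)/def2-TZVP//B3LYP-D3(BJ)/def2-SVP in the gas phase.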